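Where between the two starting molecules and the finished ring does the transition state of this step lie? Here is the reaction as drawn, and keep your eye on the labels: `O=C(C(F)(F)F)/[CH:7]=[S+:6]/[O-:5].c1ccc(C[C:4]#[CH:9])nc1>>O=C(C(F)(F)F)[C@@H:7]1[S:6][O:5][C:4](Cc2ccccn2)=[CH:9]1`. As drawn, from left to right, this step is a 1,3-dipolar cycloaddition of a sulfine (a thiocarbonyl oxide) to an alkyne. This sulfine has two forms, and this step starts from the one with the larger group on carbon across from the oxygen; its barrier and reaction energy count from that form alone. Partner A is `O=C(/[CH:7]=[S+:6]/[O-:5])C(F)(F)F`, which bears O5, S6 and C7, and partner B is `[CH:9]#[C:4]Cc1ccccn1`, which bears C4 and C9.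

Start with what you can read off the drawing. Two bonds have to form, C7-C9 and O5-C4. In the same step C7-S6 drops to a single bond and C9-C4 drops to a double bond. The product holds a five-membered ring of three carbons, one sulfur and one oxygen. What sits on the reacting atoms? C7 carries a hydrogen and a carbonyl group bearing a trifluoromethyl group. C9 carries a hydrogen. C4 carries a methylene group linked to a pyridine ring. S6 has a formal positive charge, and O5 a formal negative charge.

Now go to the saddle point, where the reacting atoms form a ring of five atoms. How far apart are the new partners of each bond there? The optimised structure has lengths of 2.17 Å for C7-C9 and 2.18 Å for O5-C4 at the transition state. The same two bonds reach a C7-C9 distance of 1.52 Å at the product end of the path and an O5-C4 distance of 1.36 Å.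

How far is that in bond order? Bond orders are Wiberg bond orders in the IAO basis and charges are IAO charges, at B3LYP-D3(BJ)/def2-SVP. C7-C9 has covered 36% of the way to its product bond order at the transition state, and O5-C4 has covered 27% of the way to its product bond order. The two forming bonds have made 31% of their change in bond order on average. What of C7-S6, C9-C4 and S6-O5 at that point? You find a bond order of 1.27 for C7-S6, a bond order of 2.44 for C9-C4 and a bond order of 1.20 for S6-O5. There is your answer to the opening question: the transition state is early, and the path runs in one stage.

Which partner gives electrons? Partner B has given up 0.12 e of charge at the transition state, and partner A has taken up 0.12 e of charge at the transition state. Which orbital pair lies closer? The gap from the HOMO of partner A to the LUMO of partner B at B3LYP-D3(BJ)/def2-SVP, 7.3 eV, is larger than the gap from the HOMO of partner B to the LUMO of partner A at B3LYP-D3(BJ)/def2-SVP, 2.9 eV.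

How high is the climb? Energies are given in electronic energy at ωB97M-V/def2-TZVP//B3LYP-D3(BJ)/def2-SVP in the gas phase and a barrier is counted from the separated molecules, unless something else is named. The calculation gives a 21.7 kcal/mol barrier above the separated molecules, in electronic energy at ωB97M-V/def2-TZVP//B3LYP-D3(BJ)/def2-SVP in the gas phase. What does it cost to bend each partner into shape? The electronic distortion energy of partner B at B3LYP-D3(BJ)/def2-SVP in the gas phase, 10.5 kcal/mol, is smaller than that of partner A, 12.6 kcal/mol. Set against this stands an electronic interaction energy of -12.9 kcal/mol between the two distorted partners at the transition state at B3LYP-D3(BJ)/def2-SVP in the gas phase. And where does the step end? It closes with a reaction energy of -55.7 kcal/mol between the separate, relaxed molecules of the two sides, in electronic energy at ωB97M-V/def2-TZVP//B3LYP-D3(BJ)/def2-SVP in the gas phase.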